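You have three bonds to account for in `COC(=O)C[C@H:9](C(C)C)[C:4](=O)[CH:2]=[N+:3]=[N-:8]>>COC(=O)C[C@H:9](C(C)C)[CH:2]=[C:4]=O.[N:3]#[N:8]`: C9-C2 forms, C9-C4 breaks and C2-N3 breaks.

The step drawn here, read from left to right, is a Wolff rearrangement.

What sits on these atoms? C9 carries one hydrogen, an isopropyl group and a methylene arm that ends in the methyl ester. In the reactant C9 is joined to the carbonyl carbon C4, and in the product it is joined to C2, so this carbon group changes its point of attachment. C2 carries one hydrogen and stands between C4 and the diazo unit, where N3 has the formal positive charge and N8 the formal negative one. On the product side, C4-C2 rises to a double bond, C4 keeps its oxygen, and N3-N8 rises to a triple bond as N3 and N8 leave as a molecule of nitrogen.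

What should you ask now? Does nitrogen leave while C9 is still attached to C4? Does the path stop at an intermediate on the way? The second question is quickly settled: the path runs in one stage.

Now turn to the saddle point. In the reactant you have C2-N3 measuring 1.31 Å at the reactant end of the path and C9-C4 measuring 1.53 Å. The optimised saddle point has 2.25 Å for C9-C2 and 1.60 Å for C9-C4 and 2.18 Å for C2-N3 at the transition state.

How far has each bond come? Here, by bond order is meant the Wiberg bond order in the IAO basis, by charge the IAO charge, at B3LYP-D3(BJ)/def2-SVP. In the calculation, C2-N3 stands at 84% of its change in bond order at the transition state. For the two bonds at C9, C9-C2 stands at 16% of its change in bond order and C9-C4 stands at 17% of its change in bond order. That answers the first question: along the path C2-N3 changes before C9-C2, and along the path C2-N3 changes before C9-C4.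

Can you see the departure of nitrogen in the charges as well? The path takes you from a charge of 0.26 e on N3 at the reactant end of the path to a charge of 0.05 e on N3 at the transition state.

Where does the saddle point lie between the two ends? The three forming and breaking bonds have made 39% of their change in bond order on average, and this is an early transition state.

How high is the barrier? Barriers are counted from the minimum at the reactant end of the path; unless something else is named they are given in electronic energy, in the gas phase, at M06-2X/def2-TZVP//B3LYP-D3(BJ)/def2-SVP. The calculation puts the step at a 36.4 kcal/mol barrier in electronic energy above the minimum at the reactant end of the path at M06-2X/def2-TZVP//B3LYP-D3(BJ)/def2-SVP in the gas phase.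

Does a change of medium move it? Going from the gas phase to the SMD (solvation model based on density) continuum model of acetonitrile at B3LYP-D3(BJ)/def2-SVP, in electronic energy, moves the barrier, counted from the reactant at its lowest located minimum, by 0.8 kcal/mol, which counts as about the same.

And where does the step end? It ends with a reaction energy of -30.7 kcal/mol in electronic energy between the minima at the two ends of the path at M06-2X/def2-TZVP//B3LYP-D3(BJ)/def2-SVP in the gas phase.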